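`C[N-:4]/[O+]=[CH:6]\[NH2:3]`

Student: How high is the barrier when H3 moves from N3 to N4 in `C[N-]/[O+]=C\N`, and what does the transition state look like?

Let us begin with what a forecaster had in hand. It saw the two drawn structures, `C[N-:4]/[O+]=[CH:6]\[NH2:3]` and `[H]/[N:3]=[CH:6]/O[NH:4]C`, the list of bonds that change, and the method to be used. It saw no energy, no length and no bond order from the calculation. The drawing itself says this much. H3 sits on the amino nitrogen N3, which is bonded to C6. C6 is double-bonded to an oxygen that carries a formal positive charge, and that oxygen is bonded to N4, which carries a formal negative charge and a methyl group. In the product N3-H3 breaks, N4-H3 forms, C6-N3 rises to a double bond, and the bond from C6 to oxygen drops to a single bond, with all formal charges gone.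

From the structures the forecaster reasoned that the anionic nitrogen should be a strong base. It also reasoned that the amino hydrogen should be fairly acidic. The forecaster pictured N3 and N4 on the same side of the carbon-oxygen double bond, so that the hydrogen could pass through a cyclic arrangement. It thought that the pinched angle at the hydrogen in such a ring would normally keep the shift from being free of any barrier. Against that, the forecaster argued that the collapse of a charge-separated species into a neutral one should give a very large push. It concluded that the barrier would be low and the transition state early. The hydrogen was expected to remain mostly on N3, with the breaking bond stretched somewhat and the forming bond still long.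

Now to the geometry. The hydrogen starts with N3-H3 at 1.04 Å at the reactant end of the path. The optimised saddle point has N3-H3 at 1.10 Å at the transition state. On this breaking bond, the forecast of 1.22 Å for N3-H3 is 0.12 Å longer than the calculated value and counts as a hit. Across the gap, the same structure shows N4-H3 at 1.62 Å. The forecast of 1.40 Å for N4-H3 is 0.22 Å shorter than the calculated value.

Next comes the question of how far each bond has changed. A note on terms: the bond orders are of Wiberg's kind, in the IAO basis and the charges are IAO charges, at B3LYP-D3(BJ)/def2-SVP. By that count, N4-H3 has made 18% of its change in bond order at the transition state, and N3-H3 has made 17% of its change in bond order. Regarding the position of the saddle point along the path, the blind forecast that the transition state would be early holds: this is an early transition state.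

That leaves the energy, and a convention is needed: the level is ωB97M-V/def2-TZVP//B3LYP-D3(BJ)/def2-SVP in the gas phase and the energies are given in electronic energy, unless something else is named; a barrier is counted from the minimum at the reactant end of the path. The whole step comes with a reaction energy of -33.0 kcal/mol in electronic energy between the minima at the two ends of the path at ωB97M-V/def2-TZVP//B3LYP-D3(BJ)/def2-SVP in the gas phase. For the climb to the saddle point the calculation gives a barrier of 0.6 kcal/mol in electronic energy above the minimum at the reactant end of the path at ωB97M-V/def2-TZVP//B3LYP-D3(BJ)/def2-SVP in the gas phase. Here the blind forecast of 10.0 kcal/mol for the barrier in electronic energy above the minimum at the reactant end of the path at ωB97M-V/def2-TZVP//B3LYP-D3(BJ)/def2-SVP in the gas phase lies 9.4 kcal/mol over the calculated value.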